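In `CC(=O)c1ccc(/[N:5]=[C:9](\C)[O:6][C:8](C)=O)cc1`, N5 carries the benzene ring, whose para position holds an acetyl group, and stands double-bonded to C9. C9 bears a methyl group and O6. O6 is in turn bonded to C8, the carbonyl carbon of another acetyl group, so O6 and C9 lie between C8 and N5 along the chain.

On the other side stands `CC(=O)c1ccc([N:5]([C:8](C)=O)[C:9](C)=[O:6])cc1`, where N5 holds both C8 and C9, each the carbonyl carbon of an acetyl group. N5-C8 forms and O6-C8 breaks. C9-O6 rises to a double bond, and C9-N5 drops to a single bond. As drawn, from left to right, this step is a Mumm rearrangement.

Where do the geometries come from? The saddle point and the minima on both sides were optimised at B3LYP-D3(BJ)/def2-SVP, and each other level here is a single point on those geometries. Energies are given in electronic energy at B3LYP-D3(BJ)/def2-SVP in the gas phase, unless something else is named, and a barrier is counted from the reactant at its lowest located minimum.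

What does the step cost at the level of the geometries, and what is its reaction energy? The calculation gives a 17.8 kcal/mol barrier in electronic energy above the reactant at its lowest located minimum at B3LYP-D3(BJ)/def2-SVP in the gas phase. Beside that barrier stands a -13.0 kcal/mol reaction energy in electronic energy between the separate, relaxed molecules of the two sides at B3LYP-D3(BJ)/def2-SVP in the gas phase.

What do the single points give on those same structures? Take first the level whose name stands nearest to that of the geometries. This single point has an 18.8 kcal/mol barrier in electronic energy above the reactant at its lowest located minimum at B3LYP/def2-SVP//B3LYP-D3(BJ)/def2-SVP in the gas phase. Its companion is a -10.3 kcal/mol reaction energy in electronic energy between the separate, relaxed molecules of the two sides at B3LYP/def2-SVP//B3LYP-D3(BJ)/def2-SVP in the gas phase.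

What happens when only the basis set changes? Here the step has a 17.9 kcal/mol barrier in electronic energy above the reactant at its lowest located minimum at B3LYP-D3(BJ)/def2-TZVP//B3LYP-D3(BJ)/def2-SVP in the gas phase. The two sides are separated by a -10.7 kcal/mol reaction energy in electronic energy between the separate, relaxed molecules of the two sides at B3LYP-D3(BJ)/def2-TZVP//B3LYP-D3(BJ)/def2-SVP in the gas phase. Going from B3LYP-D3(BJ)/def2-SVP to B3LYP-D3(BJ)/def2-TZVP//B3LYP-D3(BJ)/def2-SVP, in electronic energy in the gas phase, moves the barrier, counted from the reactant at its lowest located minimum, by 0.2 kcal/mol, which counts as about the same.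

Three names remain, all with that basis set, and each is taken on its own. The next single point has a 17.7 kcal/mol barrier in electronic energy above the reactant at its lowest located minimum at PBE0-D3(BJ)/def2-TZVP//B3LYP-D3(BJ)/def2-SVP in the gas phase. With it comes a -10.9 kcal/mol reaction energy in electronic energy between the separate, relaxed molecules of the two sides at PBE0-D3(BJ)/def2-TZVP//B3LYP-D3(BJ)/def2-SVP in the gas phase. Going from B3LYP-D3(BJ)/def2-SVP to PBE0-D3(BJ)/def2-TZVP//B3LYP-D3(BJ)/def2-SVP, in electronic energy in the gas phase, moves the barrier, counted from the reactant at its lowest located minimum, by 0.0 kcal/mol, which counts as about the same.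

What of the range-separated name? The calculation now arrives at a 20.3 kcal/mol barrier in electronic energy above the reactant at its lowest located minimum at ωB97X-D/def2-TZVP//B3LYP-D3(BJ)/def2-SVP in the gas phase. For the two sides it has a -11.4 kcal/mol reaction energy in electronic energy between the separate, relaxed molecules of the two sides at ωB97X-D/def2-TZVP//B3LYP-D3(BJ)/def2-SVP in the gas phase. Going from B3LYP-D3(BJ)/def2-SVP to ωB97X-D/def2-TZVP//B3LYP-D3(BJ)/def2-SVP, in electronic energy in the gas phase, raises the barrier, counted from the reactant at its lowest located minimum, by 2.6 kcal/mol.

One level is left. Its single point has a 22.9 kcal/mol barrier in electronic energy above the reactant at its lowest located minimum at M06-2X/def2-TZVP//B3LYP-D3(BJ)/def2-SVP in the gas phase. The matching figure for the two sides is a -9.9 kcal/mol reaction energy in electronic energy between the separate, relaxed molecules of the two sides at M06-2X/def2-TZVP//B3LYP-D3(BJ)/def2-SVP in the gas phase. Going from B3LYP-D3(BJ)/def2-SVP to M06-2X/def2-TZVP//B3LYP-D3(BJ)/def2-SVP, in electronic energy in the gas phase, raises the barrier, counted from the reactant at its lowest located minimum, by 5.2 kcal/mol.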